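`COC(=O)[N:3]=[N+:9]=[N-:4].C=CC[CH:1]=[CH2:5]>>C=CC[C@@H:1]1[N:4]=[N:9][N:3](C(=O)OC)[CH2:5]1`

`COC(=O)[N:3]=[N+:9]=[N-:4].O=C[CH:1]=[CH2:5]>>COC(=O)[N:3]1[N:9]=[N:4][C@@H:1](C=O)[CH2:5]1`

As drawn, from left to right, either reaction is a 1,3-dipolar cycloaddition of an azide to an alkene.

Both members start from the same azide. Its three nitrogens run in a chain, N3, N9, N4, and N3 carries a methyl ester group. The reacting alkene end is also the same in both: a terminal methylene carbon, C5, double-bonded to C1, which carries one hydrogen. Two bonds form, N3-C5 and N4-C1, tying the two ends of the azide onto the two alkene carbons. No bond breaks outright. C5-C1 drops to a single bond, and so does N3-N9, while N9-N4 is drawn double on both sides. The one change is the group on C1. In the allyl member, C1 carries an allyl group, a methylene carbon leading to a second terminal double bond, and that double bond stays as drawn. In the formyl member, C1 carries a formyl group, whose carbon-oxygen double bond also stays as drawn. In each case the group sits directly on an atom that gains a bond, and C5 carries only hydrogens. Each product is a triazoline, a five-membered ring of N3, N9, N4, C1 and C5, with the ester on N3 and the allyl or formyl group on C1.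

The geometries come from the gas phase for both media; both members' barriers are counted from the separated molecules; all barriers here are electronic energies from one level, B3LYP-D3(BJ)/def2-SVP; no lower barrier is named where the two lie within 1.0 kcal/mol.

In the gas phase the calculation gives 12.4 kcal/mol for the allyl member and 11.2 kcal/mol for the formyl member; the gap is 1.2 kcal/mol, and the lower barrier is the formyl member's.

In a conductor-like polarizable continuum model of acetonitrile, the allyl member has a barrier of 13.2 kcal/mol and the formyl member one of 12.6 kcal/mol; at 0.6 kcal/mol apart the two are too close to call.

With the change of medium the allyl member's barrier moves by +0.8 kcal/mol and the formyl member's by +1.4 kcal/mol; the gap, the formyl member's barrier less the allyl member's, goes from -1.2 kcal/mol to -0.6 kcal/mol: a move of 0.6 kcal/mol.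

For the 490 pairs counted in this class, which 505 reactions make up, the median size of a barrier's move is 1.4 kcal/mol, that of a gap's move 0.5 kcal/mol; 1.1 kcal/mol or less is the move of eight gaps in ten; among the 278 pairs with a called gap in the gas phase the order is the same in the conductor-like model of acetonitrile for 228, the other way round for none and too close to call for 50; this pair is among those counted.

For a further pair of this class, what the gap is in the gas phase serves as the estimate in the conductor-like model of acetonitrile, and eight of ten stay within 1.1 kcal/mol of that; the barriers themselves move at least twice as far: 1.4 kcal/mol in the median against 0.5 kcal/mol; what is counted is what the change of medium does to a pair's gap, not the error of the continuum model.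

The gap of this pair moves by 0.6 kcal/mol, which lies within the 1.1 kcal/mol that covers eight cases of ten; the pair's order, called in the gas phase, comes too close to call in the conductor-like model of acetonitrile.

How often such an estimate holds was counted on some computed cases of the class; for further cases it may hold less often.

The gas-phase barriers are better taken from ωB97M-V/def2-TZVP, which on the same geometries gives 19.9 kcal/mol for the allyl member and 18.6 kcal/mol for the formyl member.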